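`O=[S:7]1(=O)[CH2:6][CH:1]=[CH:5][CH:3]=[C:9](c2ccoc2)[CH2:10]1`

Bonds made and broken, by atom label: C6-S7 and C10-S7 are the ones to look at in `O=[S:7]1(=O)[CH2:6][CH:1]=[CH:5][CH:3]=[C:9](c2ccoc2)[CH2:10]1>>O=[S:7]=O.c1cc([C:9](/[CH:3]=[CH:5]\[CH:1]=[CH2:6])=[CH2:10])co1`.

The step drawn here, read from left to right, is a cheletropic loss of sulfur dioxide from a 2,7-dihydrothiepine 1,1-dioxide to a hexa-1,3,5-triene whose middle double bond is cis along the chain.

What is the molecule on the left? The reactant `O=[S:7]1(=O)[CH2:6][CH:1]=[CH:5][CH:3]=[C:9](c2ccoc2)[CH2:10]1` is a seven-membered ring of one sulfur atom and six carbons. Reading from S7, the ring runs through C6, C1, C5, C3, C9 and C10 and back to S7, with double bonds at C1-C5 and C3-C9.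

What sits at the reacting atoms? S7 carries two oxygens, each drawn with a double bond. C6 and C10 are methylene carbons. C10 is bonded to C9, which bears a furan ring through a furan carbon that is not bonded to the ring oxygen. C1, C5 and C3 carry one hydrogen each.

What stands on the right? S7 leaves with its two oxygens as sulfur dioxide, `O=S=O`. The other product, `[CH2:6]=[CH:1]/[CH:5]=[CH:3]\[C:9](=[CH2:10])c1ccoc1`, is an open chain of six carbons with C6 and C10 at its ends.

Which bonds change? C6-S7 breaks, and C10-S7 breaks. No new bond joins atoms that were unbonded on the left. C6-C1 rises to a double bond, C5-C3 rises to a double bond, and C9-C10 rises to a double bond. C1-C5 drops to a single bond, and C3-C9 drops to a single bond.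

By reaction energy is meant the difference between the separate, relaxed molecules of the two sides; all energies are electronic energies in the gas phase; only the level of the energy changes: the geometries are those of B3LYP-D3(BJ)/def2-SVP.

At B3LYP-D3(BJ)/def2-SVP this step's reaction energy is 17.1 kcal/mol; at ωB97M-V/def2-TZVP it is 23.0 kcal/mol; that is a shift of +5.9 kcal/mol.

Among the 137 steps counted for this class, shifts run from +5.3 kcal/mol to +8.6 kcal/mol in eight cases of ten, with a median of +7.2 kcal/mol; among those counted, this step lies inside that span.

With a further step of this class in hand, the class's rule gives its reaction energy at ωB97M-V/def2-TZVP as the one at B3LYP-D3(BJ)/def2-SVP plus 7.2 kcal/mol, with a margin of 1.9 kcal/mol, that span's farthest reach from its median; such a margin covers the move from one level to the other and says nothing of the error left at the second.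

For this step the rule yields 17.1 kcal/mol plus 7.2 kcal/mol, that is 24.3 kcal/mol, against 23.0 kcal/mol at ωB97M-V/def2-TZVP; 1.3 kcal/mol apart, inside the margin.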